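Five atoms form the ring in which the bonds change at the saddle point of `c1ccc([N+:8](=[CH2:2])[O-:5])cc1.C/[CH:1]=[CH:4]\OC(F)(F)F>>C[C@@H:1]1[O:5][N:8](c2ccccc2)[CH2:2][C@@H:4]1OC(F)(F)F`: C1, C4, C2, N8 and O5. As drawn, from left to right, this step is a 1,3-dipolar cycloaddition of a nitrone to an alkene.

Read from left to right, the first molecule, `[CH2:2]=[N+:8]([O-:5])c1ccccc1`, carries a phenyl group on N8. That nitrogen bears a formal positive charge, is doubly bonded to the methylene carbon C2 and singly bonded to O5, the atom with the formal negative charge. The second molecule, `C/[CH:1]=[CH:4]\OC(F)(F)F`, has its double bond between C1, which bears the methyl group, and C4, which bears the trifluoromethoxy group. Two bonds form: C2-C4 and O5-C1. C2-N8 drops to a single bond, and C4-C1 drops to a single bond. The product, `C[C@@H:1]1[O:5][N:8](c2ccccc2)[CH2:2][C@@H:4]1OC(F)(F)F`, is a five-membered ring with the phenyl group on N8, the methyl group on C1 and the trifluoromethoxy group on C4. The saddle point has the endo shape, with methyl as the reference group.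

The saddle point and the minima on both sides were optimised at B3LYP-D3(BJ)/def2-SVP, the geometry's own level, and each of the four other levels is a single point on those geometries. How high is the barrier at the geometry's own level? What does each other level give, and how far does each value lie from that first one?

The level is B3LYP-D3(BJ)/def2-SVP in the gas phase, the energies are given in electronic energy and a barrier is counted from the separated molecules, unless something else is named. On this footing the step has a barrier that comes to 5.6 kcal/mol above the separated molecules, in electronic energy at B3LYP-D3(BJ)/def2-SVP in the gas phase. Two of the other levels use a different basis set. The first of these gives a barrier that comes to 14.2 kcal/mol above the separated molecules, in electronic energy at B3LYP/6-31G(d)//B3LYP-D3(BJ)/def2-SVP in the gas phase. Its partner on that basis set gives a barrier that comes to 5.2 kcal/mol above the separated molecules, in electronic energy at B3LYP-D3(BJ)/6-31G(d)//B3LYP-D3(BJ)/def2-SVP in the gas phase. The two remaining levels keep the original basis set and change the functional. One of them gives a barrier that comes to 4.9 kcal/mol above the separated molecules, in electronic energy at PBE0-D3(BJ)/def2-SVP//B3LYP-D3(BJ)/def2-SVP in the gas phase. The other gives a barrier that comes to 8.4 kcal/mol above the separated molecules, in electronic energy at ωB97X-D/def2-SVP//B3LYP-D3(BJ)/def2-SVP in the gas phase.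

Now the two ends of the path, the reactants and the ring. The geometry's own level has a reaction energy that comes to -36.4 kcal/mol between the separate, relaxed molecules of the two sides, in electronic energy at B3LYP-D3(BJ)/def2-SVP in the gas phase. The next level in the sequence gives a reaction energy that comes to -29.1 kcal/mol between the separate, relaxed molecules of the two sides, in electronic energy at B3LYP/6-31G(d)//B3LYP-D3(BJ)/def2-SVP in the gas phase. Its partner gives a reaction energy that comes to -37.1 kcal/mol between the separate, relaxed molecules of the two sides, in electronic energy at B3LYP-D3(BJ)/6-31G(d)//B3LYP-D3(BJ)/def2-SVP in the gas phase. Then comes a reaction energy that comes to -43.5 kcal/mol between the separate, relaxed molecules of the two sides, in electronic energy at PBE0-D3(BJ)/def2-SVP//B3LYP-D3(BJ)/def2-SVP in the gas phase. The sequence closes with a reaction energy that comes to -43.3 kcal/mol between the separate, relaxed molecules of the two sides, in electronic energy at ωB97X-D/def2-SVP//B3LYP-D3(BJ)/def2-SVP in the gas phase.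

What remains is the distance of each barrier from the value at the geometry's own level, taken in the same sequence. For the first level on the other basis set, in electronic energy in the gas phase, the change from B3LYP-D3(BJ)/def2-SVP to B3LYP/6-31G(d)//B3LYP-D3(BJ)/def2-SVP raises the barrier, counted from the separated molecules, by 8.6 kcal/mol (this shift includes the effect of dropping the dispersion correction). For its partner, in electronic energy in the gas phase, the change from B3LYP-D3(BJ)/def2-SVP to B3LYP-D3(BJ)/6-31G(d)//B3LYP-D3(BJ)/def2-SVP moves the barrier, counted from the separated molecules, by 0.4 kcal/mol: the two values count as about the same. Back on the original basis set, in electronic energy in the gas phase, the change from B3LYP-D3(BJ)/def2-SVP to PBE0-D3(BJ)/def2-SVP//B3LYP-D3(BJ)/def2-SVP moves the barrier, counted from the separated molecules, by 0.7 kcal/mol: the two values count as about the same. For the final level of the sequence, in electronic energy in the gas phase, the change from B3LYP-D3(BJ)/def2-SVP to ωB97X-D/def2-SVP//B3LYP-D3(BJ)/def2-SVP raises the barrier, counted from the separated molecules, by 2.8 kcal/mol. Outside that comparison, ωB97M-V/def2-TZVP, which benchmarks usually find more accurate, gives this step a barrier of 11.5 kcal/mol and a reaction energy of -38.5 kcal/mol on the same geometries.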